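A: In `CO[C:2]1=[N:5][C@@H:7](c2ccc(Br)cc2)[CH2:6]1>>CO[C:2](/[N:5]=[CH:7]\c1ccc(Br)cc1)=[CH2:6]`, C6-C7 breaks, C6-C2 rises to a double bond, N5-C7 rises to a double bond, and C2-N5 drops to a single bond. No bond forms between atoms that were apart.

B: Read the reactant to me atom by atom.

A: `CO[C:2]1=[N:5][C@@H:7](c2ccc(Br)cc2)[CH2:6]1` holds a four-membered ring. Going round it, C2 is double-bonded to N5, N5 is joined to C7, C7 is joined to C6, and C6 is joined back to C2.

B: And the substituents?

A: The methoxy group stands on C2 and the para-bromophenyl group on C7, which also carries one hydrogen. C6 is a methylene carbon.

B: What does the open form look like?

A: In `[CH2:6]=[C:2](/[N:5]=[CH:7]\c1ccc(Br)cc1)OC` the ring is gone. The chain runs from C6 through C2 and N5 to C7. C6 is double-bonded to C2, C2 keeps the methoxy group and is single-bonded to N5, and N5 is double-bonded to C7.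

B: And the ends of the chain?

A: C6 stands at one end with its two hydrogens, and C7 stands at the other with the para-bromophenyl group.

B: What do we call this step?

A: As drawn, from left to right, this step is a four-electron ring opening of a 1-azetine.

B: So C6-C7 is the one bond that breaks, and the other three atom pairs stay bonded on both sides. We need heights and bond orders now.

A: For the heights, unless something else is named, an energy here is an electronic energy at B3LYP-D3(BJ)/def2-SVP in the gas phase, and a barrier is counted from the minimum at the reactant end of the path. For the bonds, by bond order is meant the Wiberg bond order in the IAO basis, by charge the IAO charge.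

B: What does the calculation have for C6-C7 on the climb?

A: At 4% of the stretch of the path in which the bonds change the electronic energy at B3LYP-D3(BJ)/def2-SVP in the gas phase is 13.9 kcal/mol above the minimum at the reactant end of the path, with C6-C7 at 1.76 Å (bond order 0.89).

B: Where does the transition state lie?

A: The transition state lies at 43% of the stretch of the path in which the bonds change, and judged by how far the bond changes have come, the transition state is central.

B: How far along that stretch does the change in C6-C7 lie?

A: C6-C7 is half changed at 42% of the stretch of the path in which the bonds change.

B: How high is the transition state?

A: The calculation gives a 36.6 kcal/mol barrier in electronic energy above the minimum at the reactant end of the path at B3LYP-D3(BJ)/def2-SVP in the gas phase. Beside it stands a 42.5 kcal/mol barrier in electronic energy above the minimum at the reactant end of the path at ωB97M-V/def2-TZVP//B3LYP-D3(BJ)/def2-SVP in the gas phase.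

B: How many stages does the path have?

A: The path has a single stage.

B: Back to C6-C7 on the far side of the transition state: where does it stand there?

A: At 76% of the stretch of the path in which the bonds change the electronic energy at B3LYP-D3(BJ)/def2-SVP in the gas phase is 22.6 kcal/mol above the minimum at the reactant end of the path, with C6-C7 at 2.56 Å (bond order 0.14). At 76% of that stretch the path is not yet at its end: the energy there lies 17.8 kcal/mol above the minimum at the product end of the path. The calculation has a reaction energy in electronic energy between the minima at the two ends of the path at B3LYP-D3(BJ)/def2-SVP in the gas phase that comes to 4.8 kcal/mol.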